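In the reaction as drawn, `N#Cc1cccc([C:1]#[N+:3][N-:7][CH:2]=[CH2:6])c1>>N#Cc1cccc([C:1]2=[N:3][N:7]=[CH:2][CH2:6]2)c1`, the carbon C1 bears an aryl group: a benzene ring that carries a cyano group meta to the ring carbon bound to C1. C1 holds no hydrogen. Its other neighbour is N3, joined to it by a triple bond, and N3 bears a formal positive charge. N3 is singly bonded to N7, which bears a formal negative charge; neither nitrogen carries a hydrogen or a substituent outside the chain. N7 is bonded to C2, a vinyl carbon with one hydrogen, and C2 is double-bonded to C6, a methylene end with two hydrogens. As drawn, from left to right, this step is a 1,5-electrocyclisation of an N-vinyl nitrile imine.

The five atoms C1, N3, N7, C2 and C6 form an open chain in the reactant, with the aryl group at one terminus and the methylene group at the other. The two termini are the atoms that join: C1-C6 forms, and it is the one new bond of the step. No bond is lost outright, and the remaining changes as drawn are changes of bond order. C2-C6 drops to a single bond. N7-C2 rises to a double bond. C1-N3, a triple bond in the reactant, is drawn as a double bond in the product. The product is a neutral molecule, and the formal charges on N3 and N7 are gone from the drawing. It holds a five-membered ring made up of C1, N3, N7, C2 and C6, with three carbons and two adjacent nitrogens. In that ring C1 still carries the aryl group, C6 is a methylene group between C1 and C2, and C2 keeps its one hydrogen. No hydrogen moves in the drawing, and the aryl ring and its cyano group are the same on both sides of the arrow.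

A bond's progress is the share made of its change in Wiberg bond order from end to end of the path; the energies, electronic, in the gas phase, at B3LYP-D3(BJ)/def2-SVP, count from the minimum at the reactant end of the path. The barrier comes to 17.6 kcal/mol, the reaction energy to -39.0 kcal/mol. The saddle point in numbers: C1-C6 2.40 Å (bond order 0.33). The forming bond has come 28% of its way at the saddle point; the 104 steps of its class computed alike show a median of 26%, eight of ten between 25% and 28%: this step lies at the upper edge of that span, within a point of its end. Halved at the median of their reaction energies, -39.9 kcal/mol, these steps show a median of 26% at the saddle points of the more downhill half and of 27% in the other half: within a point of each other: in this class the two halves do not part; this step is of the less downhill half. Three classes, computed alike and ordered by their median reaction energies, each with that median and, behind it, the median of how far the bonds have come at its saddle points: this step's own class, 104 steps: -39.9 kcal/mol, 26%; 103 steps of the kind a Wolff rearrangement: -23.2 kcal/mol, 40%; 344 steps of the kind a [1,7]-sigmatropic hydrogen shift: -0.8 kcal/mol, 50%. In this step's class the bonds have come within 2 points of the class's median in eight of ten or more of the steps: so much to allow for on a next step of the class. B3LYP-D3(BJ)/def2-SVP puts this step's reaction energy too high: on the same geometries ωB97M-V/def2-TZVP gives -51.5 kcal/mol. ωB97M-V/def2-TZVP also gives this step a barrier of 13.1 kcal/mol, though there it is not clearly the better level. At ωB97M-V/def2-TZVP the median reaction energy for this step's class would be about -51 kcal/mol in place of -39.9 kcal/mol. At ωB97M-V/def2-TZVP the median reaction energy for the Wolff rearrangement would be about -33 kcal/mol in place of -23.2 kcal/mol.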